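How does the radical carbon in this molecule reach the allyl group, and how high does the barrier lie?

Look at the drawing: `[c:5]1c(ccc(Cl)c1N(C(C1=C(NC2CCCC(C=2[C@H]1CCC)=O)C)=O)C[CH:6]=[CH2:2])OC>>C1(NC2=C(C(CCC2)=O)[C@H](C=1C(N1C[C@@H:6]([CH2:2])[c:5]2c(ccc(c21)Cl)OC)=O)CCC)C`. In the reactant, C5 is the ring carbon that carries the unpaired electron. One neighbour of C5 bears the methoxy group, and the other bears the amide nitrogen. The chlorine sits on the next ring carbon round from that nitrogen-bearing carbon. The same nitrogen holds the allyl group, whose inner carbon is C6 and whose terminal methylene is C2. As drawn, the step is a closure of a five-membered ring by an aryl radical at an allyl group.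

One bond forms, C6-C5, and none breaks. The C2-C6 double bond becomes a single bond, and in the product the unpaired electron stands on C2.

What does the alkene bond look like when nothing has happened to it? The calculation places C2-C6 at 1.32 Å at the path's start. Now the critical geometry: how far apart are C6 and C5 there, and how much has C2-C6 stretched? The optimised structure has C6-C5 of length 2.30 Å at the saddle point, alongside C2-C6 at 1.35 Å in the transition structure. And once the new ring stands? Its geometry shows C6-C5 at 1.52 Å at the end of the path, beside C2-C6 measuring 1.48 Å at the path's end.

Now for the energies, and one note about them: the measure is gas-phase electronic energy, from the reactant-side minimum. Both energies and geometries were computed with OrbMol v2, which is a neural network potential. How high is the climb to close the ring? This step has a barrier of 3.0 kcal/mol. And where does it finish? The closure comes with a -33.3 kcal/mol reaction energy from start to end of the path. The path started from a single starting conformer. The potential approximates ωB97M-V with def2-TZVPD.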